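`COC[n:9]1[n:3][n:4][c:1](-c2ccccc2)[n:5]1`

Take the bonds C1-N4, N9-N3, C1-N5 and N3-N4: which of them have to be made, and which have to be broken? Read the answer off the reaction as drawn: `COC[n:9]1[n:3][n:4][c:1](-c2ccccc2)[n:5]1>>COC[N-:9][N+:5]#[C:1]c1ccccc1.[N:3]#[N:4]`. The step drawn here, read from left to right, is a loss of dinitrogen from a 2,5-disubstituted tetrazole to a nitrile imine.

Start on the left. The reactant is a five-membered ring of four nitrogens and one carbon. You walk round it in the order N9, N3, N4, C1, N5, and N5 is joined back to N9. What sits on that ring? N9 carries a methoxymethyl group through its methylene carbon, and that group runs on through oxygen to a terminal methyl group. C1 carries a phenyl group. N3, N4 and N5 carry no substituent.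

What has to go? Two ring bonds break: C1-N4 and N9-N3. N3-N4 lies between these two on the ring, so N3 and N4 leave as one unit, the dinitrogen on the right. The ring atoms are shared out in this way: N9, N5 and C1 stay in the nitrile imine, and N3 and N4 make up the dinitrogen.

Does a new bond form between atoms that were apart? No: every bond of the products joins a pair of atoms that were already neighbours on the left. The remaining changes are changes of order. C1-N5 and N3-N4 are ring bonds on the left, and each stands as a triple bond on the right.

What is new in the organic product? An open chain stands where the ring stood. C1 bears the phenyl group and a triple bond to N5, N5 bears a positive formal charge, and N9 bears a negative formal charge and is bonded to two atoms, the methylene carbon and N5.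

Both barriers count from the reactant at its lowest located minimum, at B3LYP-D3(BJ)/def2-SVP, with geometries and harmonic frequencies of that level, as an ideal gas at 298.15 K and 1 atm; in this class one molecule passes through the saddle point. Added here are the changes in zero-point energy and thermal enthalpy and the entropy term, which is minus the temperature times the change in entropy. 41.4 kcal/mol in electronic energy, 36.9 kcal/mol in free energy: a correction of -4.5 kcal/mol. The entropy term alone comes to -1.5 kcal/mol: a single molecule keeps its translation and nearly all its rotation on the way to the saddle point. Over 197 counted reactions of the class: a median of -4.7 kcal/mol, -5.0 kcal/mol to -4.1 kcal/mol for four in five; here it lies inside that range. What to try on a further reaction of the class: take off 4.7 kcal/mol, allow a margin of 0.6 kcal/mol; at least four cases in five stayed inside that. 41.4 kcal/mol less 4.7 kcal/mol leaves 36.7 kcal/mol; computed: 36.9 kcal/mol; the gap, 0.2 kcal/mol, lies inside the margin.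

How often such an estimate holds was counted on some computed cases of the class; for further cases it may hold less often.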